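Before anything else I look at what hangs on the atoms that will react, in the drawing: `C[N+:7](=[CH2:6])[N-:3]C(=O)C(F)(F)F.C/[CH:8]=[CH:4]\[N+](=O)[O-]>>C[N:7]1[CH2:6][C@@H:8](C)[C@@H:4]([N+](=O)[O-])[N:3]1C(=O)C(F)(F)F`.

As drawn, from left to right, this step is a 1,3-dipolar cycloaddition of an azomethine imine to an alkene.

In the azomethine imine, N7 carries the formal positive charge and has three neighbours: a methyl group, the methylene carbon C6 through a double bond, and N3 through a single bond. C6 has two hydrogens and no carbon substituent. N3 carries the formal negative charge, and its other neighbour is a trifluoroacetyl group, attached through the carbonyl carbon. The three fluorines sit on the carbon next to that carbonyl. On the alkene, C8 carries a methyl group and one hydrogen, while C4 carries one hydrogen and a nitro group, attached through its nitrogen. The drawing puts the methyl and nitro groups on the same side of the C8-C4 double bond.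

Two bonds form: C6-C8 joins the methylene end to the methyl-bearing alkene carbon, and N3-C4 joins the acylated nitrogen to the nitro-bearing carbon. C6-N7 drops to a single bond, and C8-C4 drops to a single bond. In the product, N7, C6, C8, C4 and N3 make up a five-membered ring, with no formal charge on N7 or N3. C8 and C4 are both stereocentres there, each with its configuration drawn.

A solvent model enters by single points alone, on the geometries optimised in the gas phase; every barrier here is an electronic energy at B3LYP-D3(BJ)/def2-SVP; every barrier is taken from the separated molecules. The path computed for this step runs through the exo saddle point, though the endo one is lower in energy.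

From the gas phase to a conductor-like polarizable continuum model of acetonitrile this step's barrier goes from 5.4 kcal/mol to 7.6 kcal/mol, a shift of +2.2 kcal/mol with the change of medium.

Among the steps counted for the class, 221 in all, the shifts centre on a median of +3.0 kcal/mol, with eight of ten inside +1.4 kcal/mol to +5.1 kcal/mol; this step belongs to those counted and lies within that span.

Turning to a further step of this class, the class's rule gives that step's barrier in the conductor-like model of acetonitrile as the one in the gas phase plus 3.0 kcal/mol; the margin that goes with the estimate is 2.1 kcal/mol, the span's greatest distance from the median; the margin is as wide as the shift scatters in the class and says nothing of a model's accuracy; with 2.1 kcal/mol of margin on 3.0 kcal/mol, eight cases of ten share the sign of the shift, while its size runs from +1.4 kcal/mol to +5.1 kcal/mol.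

Carried out on this step, the rule gives 5.4 kcal/mol plus 3.0 kcal/mol, that is 8.4 kcal/mol, while the conductor-like model of acetonitrile gives 7.6 kcal/mol; the gap, 0.8 kcal/mol, lies inside the margin; without the 3.0 kcal/mol of the rule the gap is 2.2 kcal/mol. On the same geometries the more reliable ωB97M-V/def2-TZVP gives this step a gas-phase barrier of 13.2 kcal/mol.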